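Notes to self on `[CH:8]#[N+:3][CH2-:7].C[C:2](C)=[CH:1]C=O>>C[C:2]1(C)[CH:8]=[N:3][CH2:7][C@@H:1]1C=O`, starting from what the drawings show. The three-atom partner `[CH:8]#[N+:3][CH2-:7]` is a chain C8, N3, C7: C8 is a terminal carbon bearing one hydrogen and triply bonded to N3, N3 is drawn with the positive charge, and C7 is a methylene end drawn with the negative charge. The other partner `C[C:2](C)=[CH:1]C=O` has a double bond C2-C1. C2 carries two methyl groups; C1 carries one hydrogen and the aldehyde group. In the product `C[C:2]1(C)[CH:8]=[N:3][CH2:7][C@@H:1]1C=O` a five-membered ring holds C2, C8, N3, C7 and C1. Two bonds form: C8-C2 is a new bond at the carbon with the two methyl groups, and C7-C1 is a new bond at the carbon next to the aldehyde. C2-C1 drops to a single bond. C8 is drawn doubly bonded to N3 in the ring, and C1 has become a stereocentre.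

The saddle point has the aldehyde's carbonyl group s-cis to the C2-C1 double bond, and it was located, like the minima on both sides of it, at B3LYP-D3(BJ)/def2-SVP in the gas phase. All other levels here are single points on those structures.

Questions to keep open while reading on. How high is the barrier at the level of the geometries? How much of a shift does each other level bring? What does each one say about the reaction energy?

Convention for the energies: what follows is electronic energy at B3LYP-D3(BJ)/def2-SVP in the gas phase wherever nothing else is named, with each barrier counted from the separated molecules.

At the geometries' own level the calculation gives a barrier in electronic energy above the separated molecules at B3LYP-D3(BJ)/def2-SVP in the gas phase that comes to 0.6 kcal/mol. The ring closure comes with a -63.0 kcal/mol reaction energy in electronic energy between the separate, relaxed molecules of the two sides at B3LYP-D3(BJ)/def2-SVP in the gas phase.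

Next, the same name minus the correction term. The single points yield a barrier in electronic energy above the separated molecules at B3LYP/def2-SVP//B3LYP-D3(BJ)/def2-SVP in the gas phase that comes to 8.0 kcal/mol. As a shift, going from B3LYP-D3(BJ)/def2-SVP to B3LYP/def2-SVP//B3LYP-D3(BJ)/def2-SVP, in electronic energy in the gas phase, raises the barrier, counted from the separated molecules, by 7.5 kcal/mol. For the whole step I note a -55.5 kcal/mol reaction energy in electronic energy between the separate, relaxed molecules of the two sides at B3LYP/def2-SVP//B3LYP-D3(BJ)/def2-SVP in the gas phase.

Then the two levels that share a name and differ in basis set, taking the one with the basis set of the geometries as the starting entry. It has a barrier in electronic energy above the separated molecules at ωB97X-D/def2-SVP//B3LYP-D3(BJ)/def2-SVP in the gas phase that comes to 3.0 kcal/mol, and going from B3LYP-D3(BJ)/def2-SVP to ωB97X-D/def2-SVP//B3LYP-D3(BJ)/def2-SVP, in electronic energy in the gas phase, raises the barrier, counted from the separated molecules, by 2.4 kcal/mol. Its value for the step is a -72.9 kcal/mol reaction energy in electronic energy between the separate, relaxed molecules of the two sides at ωB97X-D/def2-SVP//B3LYP-D3(BJ)/def2-SVP in the gas phase. Its sibling shows a barrier in electronic energy above the separated molecules at ωB97X-D/6-311+G(d,p)//B3LYP-D3(BJ)/def2-SVP in the gas phase that comes to 3.0 kcal/mol, and going from B3LYP-D3(BJ)/def2-SVP to ωB97X-D/6-311+G(d,p)//B3LYP-D3(BJ)/def2-SVP, in electronic energy in the gas phase, raises the barrier, counted from the separated molecules, by 2.4 kcal/mol. Alongside stands a -71.6 kcal/mol reaction energy in electronic energy between the separate, relaxed molecules of the two sides at ωB97X-D/6-311+G(d,p)//B3LYP-D3(BJ)/def2-SVP in the gas phase.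

Remaining entry: computed here is a barrier in electronic energy above the separated molecules at M06-2X/def2-TZVP//B3LYP-D3(BJ)/def2-SVP in the gas phase that comes to 2.9 kcal/mol. This goes with a -68.1 kcal/mol reaction energy in electronic energy between the separate, relaxed molecules of the two sides at M06-2X/def2-TZVP//B3LYP-D3(BJ)/def2-SVP in the gas phase. For the shift, going from B3LYP-D3(BJ)/def2-SVP to M06-2X/def2-TZVP//B3LYP-D3(BJ)/def2-SVP, in electronic energy in the gas phase, raises the barrier, counted from the separated molecules, by 2.3 kcal/mol.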